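Look at the drawn step, `CCO[C@@]1(C)C[C@:4]2(C)[N:7]=[CH:6][C@H:1]1[N:3]=[N:8]2>>CCO[C@@]1(C)C[C:4](C)=[N:7][CH:6]=[CH:1]1.[N:3]#[N:8]`, and start with the groups at the reacting atoms: C4 carries a methyl group, C1 carries one hydrogen, and the carbon next to C1 carries an ethoxy group and a methyl group. As drawn, from left to right, this step is a retro-Diels-Alder loss of dinitrogen from the bridged adduct of an azine and an alkene or allene. What is the molecule on the left? You have `CCO[C@@]1(C)C[C@:4]2(C)[N:7]=[CH:6][C@H:1]1[N:3]=[N:8]2`, a bicyclic molecule with C4 and C1 as its bridgeheads. Three two-atom bridges join those bridgeheads: N8 and N3, with a double bond between them; N7 and C6, also with a double bond between them; and the substituted carbon with a methylene group. What do you find on the right? There are two molecules. One is dinitrogen, `[N:3]#[N:8]`, made of N3 and N8. The other is `CCO[C@]1(C)[CH:1]=[CH:6][N:7]=[C:4](C)C1`, a six-membered ring holding one nitrogen atom. Which bonds are gone? C4-N8 breaks, and N3-C1 breaks. Are any bonds new? Between atoms that were apart on the left, none forms; the changes in the remaining bonds are all between atoms already joined. N8-N3, a double bond on the left, is a triple bond on the right. C4 and C1 are stereocentres on the left, and each ends up in a double bond on the right. C4-N7 rises to a double bond, C1-C6 rises to a double bond, and C6-N7 drops to a single bond. Throughout this class one molecule becomes two; geometries, harmonic frequencies and energies are all computed at B3LYP-D3(BJ)/def2-SVP in the gas phase; the two reaction energies told here are taken between the separate, relaxed molecules of the two sides, as the product side's energy less the reactant side's; free energies are for ideal gases at 298.15 K, each species at 1 atm. In electronic energy the reaction energy is -33.4 kcal/mol, in free energy -48.6 kcal/mol: this step's correction comes to -15.2 kcal/mol. -13.0 kcal/mol is the entropy term by itself: splitting one molecule into two trades vibration for translation and rotation; beside the entropy term stands -2.2 kcal/mol of zero-point energy and thermal enthalpy. Class aside, over 8,144 computed steps in which one molecule becomes two, none larger than 24 non-hydrogen atoms, the corrections centre on a median of -15.1 kcal/mol, with four in five between -17.1 kcal/mol and -13.3 kcal/mol; for a similar step of a class not counted here: take 15.1 kcal/mol off its electronic reaction energy; margin 2.0 kcal/mol. The margin is too narrow for some kinds of splitting, though, which take off about 18 kcal/mol. Set apart as this class, 538 counted steps show a median correction of -15.3 kcal/mol, with -15.8 kcal/mol to -14.9 kcal/mol for four in five; the step told here stands inside that range. With the class known, take 15.3 kcal/mol off a further step's electronic reaction energy to get the one in free energy, with a margin of 0.5 kcal/mol, as far as that range reaches from the median; it is the correction's spread that the margin measures: how accurate the reaction energy is at this level is another matter. For this step the coarser estimate is -48.5 kcal/mol, the computed value -48.6 kcal/mol: 0.1 kcal/mol away, inside the coarser rule's margin of 2.0 kcal/mol. The class's rule yields -33.4 kcal/mol less 15.3 kcal/mol, that is -48.7 kcal/mol, and leaves 0.1 kcal/mol to the computed -48.6 kcal/mol: inside the class's margin of 0.5 kcal/mol; on this step neither rule is the closer.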